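Rings first. A benzene ring carries a benzoxazole through a direct bond, and an amide links that benzene ring to a chloropyridine: `COc1cccc(-c2nc3c(C(=O)O)cccc3o2)[c:5]1[NH:6][C:1](=[O:2])[c:3]1cccnc1Cl`, molecule A. C5 stands between the ring carbon with the methoxy group and the ring carbon with the benzoxazole. That benzoxazole also holds a carboxylic acid. On the other side of the amide, C1 is bonded to C3 of the pyridine, and the chlorine sits on the ring carbon beside C3. The neural network potential OrbMol v2 gave both energies and geometries.

Now the second drawing. I see `Oc1nc2c[c:9]([NH:10][C:13]([C:8](N3CCC(Oc4ccc(Cl)cc4)CC3)=[O:12])=[O:11])ccc2[nH]1`, molecule B. It has a benzimidazole with a hydroxy group on the carbon between its ring nitrogens. C9 of the benzene part holds N10, and N10 carries H10. C13 is bonded to C8, with O11 on C13 and O12 on C8, carbonyls in a row. C8 then joins a piperidine nitrogen, and the far end of the piperidine holds a chlorophenoxy group.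

I move on to `Cc1cc(NC(=O)c2ccccc2F)cc[c:17]1[NH:15][C:16](c1ccc[o:14]1)=[O:18]`, molecule C. It has a central benzene ring. C17 holds N15, and a methyl group sits on the ring carbon beside C17. Opposite C17, the ring holds the nitrogen of a fluorobenzoyl amide. C16 is bonded to a furan carbon beside O14, the ring oxygen. H15 sits on N15, and O18 sits on C16.

In each the step is a turn about the bond from carbon to nitrogen in an N-aryl amide. I set the drawings side by side. How do the barriers rank?

I walk each path in turn and note the atoms as they go. C5 and H6 of molecule A trade places: C5 is on the side of O2 before the turn, H6 after the turn. At the saddle point C1-N6 of molecule A comes to 1.44 Å; it is 1.37 Å before the turn and 1.38 Å after the turn. The group joined through C5-N6 of molecule A turns as well. A turn about C1-C3 of molecule A comes with the motion.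

Now the amide beside the piperidine. O12 is the oxygen on the neighbouring carbonyl. Before the turn C9 of molecule B stands on the side of O11, and after the turn H10 does. C13-N10 of molecule B is 1.34 Å before the turn, 1.44 Å in the transition state and 1.36 Å after the turn. The contact H10···O12 of molecule B is 2.0 Å before the turn, 3.8 Å in the transition structure and 4.1 Å after the turn. The group joined through N10-C9 of molecule B turns as well. A turn about C13-C8 of molecule B comes with the motion.

Now the furan amide. The side of O18 of molecule C is held by C17 before the turn and by H15 after the turn. Before the turn C16-N15 of molecule C is 1.36 Å, at the transition state 1.44 Å, after the turn 1.37 Å. H15···O14 of molecule C moves from 2.2 Å through 3.3 Å at the saddle to 3.8 Å. C17-N15 of molecule C turns as well on the way.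

I have the geometries in hand. OrbMol v2 mimics ωB97M-V/def2-TZVPD. Now I turn to the energies. Barriers start from the starting minimum, as gas-phase electronic energy. The ledger opens with a 12.1 kcal/mol barrier for molecule A. Each barrier comes from one starting conformer only. The end of molecule A lies 1.8 kcal/mol above the start. Then I find a barrier of 17.5 kcal/mol for molecule C. The end of molecule C lies 4.9 kcal/mol above the start. Last comes a 22.5 kcal/mol barrier for molecule B. Counted from the start, the final form of molecule B is 4.3 kcal/mol higher. The barriers rise in the order molecule A, molecule C, molecule B.

I look again at the outer groups: the benzoxazole, the chlorophenoxy piperidine, the fluorobenzoyl amide. These molecules differ in more than the groups next to the axis. I also look back at the paths I walked. A single saddle point was found in each molecule, and others may exist.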